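`C/[CH:2]=[CH:3]/[CH:8]=[CH2:6].CCC[CH:9]=[O:5]`

A methyl group sits on C2 and a propyl group on C9 in `C/[CH:2]=[CH:3]/[CH:8]=[CH2:6].CCC[CH:9]=[O:5]>>CCC[C@H:9]1[C@H:2](C)[CH:3]=[CH:8][CH2:6][O:5]1`. C2 is one end of the diene, and its other end, C6, is a methylene end. C9 is the carbonyl carbon, double-bonded to O5, which carries no group.

As drawn, from left to right, this step is a hetero-Diels-Alder reaction of a diene with a heterodienophile.

Which bonds change as drawn? Two bonds form, C2-C9 and C6-O5. C3-C8 rises to a double bond. C2-C3 drops to a single bond, C8-C6 drops to a single bond, and C9-O5 drops to a single bond. At the transition state the reacting atoms form a ring of six atoms, and its shape is exo.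

How high is the barrier of this one saddle point? What follows is electronic energy at ωB97M-V/def2-TZVP on geometries from B3LYP-D3(BJ)/def2-SVP in the gas phase, with each barrier counted from the separated molecules, wherever nothing else is named. On that footing the calculation places the saddle point at a 29.4 kcal/mol barrier above the separated molecules, in electronic energy at ωB97M-V/def2-TZVP//B3LYP-D3(BJ)/def2-SVP in the gas phase.

What does the number become in other kinds of energy? Zero-point energy comes next, with a 31.7 kcal/mol barrier above the separated molecules, in electronic energy with zero-point energy at ωB97M-V/def2-TZVP//B3LYP-D3(BJ)/def2-SVP in the gas phase. Enthalpy brings a 30.7 kcal/mol barrier above the separated molecules, in enthalpy at ωB97M-V/def2-TZVP//B3LYP-D3(BJ)/def2-SVP in the gas phase. Free energy brings a 45.0 kcal/mol barrier above the separated molecules, in free energy (harmonic, 1 atm) at ωB97M-V/def2-TZVP//B3LYP-D3(BJ)/def2-SVP in the gas phase. The treatment of the low modes is a further choice, and it gives a 45.4 kcal/mol barrier above the separated molecules, in free energy (low modes after Grimme, 1 atm) at ωB97M-V/def2-TZVP//B3LYP-D3(BJ)/def2-SVP in the gas phase.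

The standard state of a free energy for dissolved molecules is the reference concentration at which each molecule's free energy is counted. Taken at that concentration, the two treatments give a 43.1 kcal/mol barrier above the separated molecules, in free energy (harmonic, 1 M) at ωB97M-V/def2-TZVP//B3LYP-D3(BJ)/def2-SVP in the gas phase and a 43.5 kcal/mol barrier above the separated molecules, in free energy (low modes after Grimme, 1 M) at ωB97M-V/def2-TZVP//B3LYP-D3(BJ)/def2-SVP in the gas phase.

What happens when the geometries stay and the method changes? With the saddle point and the minima on both sides kept as optimised at B3LYP-D3(BJ)/def2-SVP, the barrier in electronic energy above the separated molecules in the gas phase comes to 24.3 kcal/mol at B3LYP-D3(BJ)/def2-SVP, 27.4 kcal/mol at B3LYP-D3(BJ)/def2-TZVP, 28.0 kcal/mol at M06-2X/6-311+G(d,p), 29.1 kcal/mol at M06-2X/def2-TZVP and 29.4 kcal/mol at ωB97M-V/def2-TZVP.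

How do these values read against the geometry's own level? Within the same functional, in electronic energy in the gas phase, the change from B3LYP-D3(BJ)/def2-SVP to B3LYP-D3(BJ)/def2-TZVP//B3LYP-D3(BJ)/def2-SVP raises the barrier, counted from the separated molecules, by 3.1 kcal/mol. For the other functional, in electronic energy in the gas phase, the change from B3LYP-D3(BJ)/def2-SVP to M06-2X/6-311+G(d,p)//B3LYP-D3(BJ)/def2-SVP raises the barrier, counted from the separated molecules, by 3.7 kcal/mol, and in electronic energy in the gas phase, the change from B3LYP-D3(BJ)/def2-SVP to M06-2X/def2-TZVP//B3LYP-D3(BJ)/def2-SVP raises the barrier, counted from the separated molecules, by 4.8 kcal/mol.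

What does a continuum around the molecules do? For the first solvent, at B3LYP-D3(BJ)/def2-SVP, in electronic energy, a conductor-like polarizable continuum model of acetonitrile in place of the gas phase raises the barrier, counted from the separated molecules, by 1.4 kcal/mol, and at B3LYP-D3(BJ)/def2-SVP, in electronic energy, the SMD (solvation model based on density) continuum model of acetonitrile in place of the gas phase raises the barrier, counted from the separated molecules, by 1.4 kcal/mol. For the second solvent, at B3LYP-D3(BJ)/def2-SVP, in electronic energy, a conductor-like polarizable continuum model of toluene in place of the gas phase moves the barrier, counted from the separated molecules, by 0.8 kcal/mol: the two values count as about the same, and at B3LYP-D3(BJ)/def2-SVP, in electronic energy, the SMD (solvation model based on density) continuum model of toluene in place of the gas phase raises the barrier, counted from the separated molecules, by 1.1 kcal/mol.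

Where does the step lead? The step has a reaction energy of -18.7 kcal/mol between the minima at the two ends of the path, in electronic energy at ωB97M-V/def2-TZVP//B3LYP-D3(BJ)/def2-SVP in the gas phase. It also has a reaction energy of -17.2 kcal/mol between the minima at the two ends of the path, in electronic energy at B3LYP-D3(BJ)/def2-SVP in the gas phase.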